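What could the forecaster see? The structures, the bonds that change, the level and the medium. What could it not see? Any number of the calculation. I start from the same place and write the step down: `C[S@+:6]([CH2-:4])[CH2:1][CH2:7]C#N>>C[S:6][CH3:4].N#C[CH:7]=[CH2:1]`.

As drawn, from left to right, this step is an alpha',beta elimination of a free sulfonium ylide over five centres, the ylide carbon taking the beta hydrogen, giving an alkene and a sulfide.

I read the drawing atom by atom. C4 is a methylene carbon on S6, and it carries the formal negative charge. S6 carries the formal positive charge and also bears a methyl group. S6 is bonded to C1, and C1 is bonded to C7. C7 bears the cyano group and H7. Two bonds break and one forms. H7-C4 forms. H7-C7 breaks. C1-S6 breaks. C7-C1 rises to a double bond. I walk the ring once: C4, S6, C1, C7, H7, and back to C4. That makes five atoms. On the right, S6 stands in the sulfide with two methyl groups, and C4 is one of them. C1 and C7 are the two alkene carbons.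

Now the forecaster's line of thought. The forecaster reasoned that the carbanion at C4 would reach over to H7. It reasoned that the cyano group on C7 should make H7 acidic. The forecaster argued that the step should be strongly downhill, since a zwitterion would give two neutral closed-shell molecules. It thought that handing H7 to so basic a carbanion should be easy. The forecaster judged that these two features should keep the barrier low. The forecaster concluded that the transition state should be early. H7 should be only partly transferred at that point. H7-C7 should be stretched, and C1-S6 should be lengthened while still intact.

That is the whole forecast. I take the geometry now, one bond at a time, and the energy at the very end.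

The bond to H7 comes up for inspection. The path starts with H7-C7 measuring 1.11 Å at the reactant end of the path. The optimised structure has H7-C7 measuring 1.26 Å at the transition state. The forecast of 1.32 Å for H7-C7 was 0.06 Å too long, which counts as a hit.

Now the bond to sulfur. The path starts with C1-S6 measuring 1.90 Å at the reactant end of the path. The optimised structure has C1-S6 measuring 2.17 Å at the transition state. The forecast of 2.15 Å for C1-S6 was 0.02 Å too short, which counts as a hit.

What about the new bond at C4? The optimised structure has H7-C4 measuring 1.63 Å, and the path ends with H7-C4 measuring 1.10 Å at the product end of the path. H7-C4 at the transition state, 1.63 Å, is longer than H7-C7, 1.26 Å.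

Lengths alone give me no common scale for three different bonds. I need one, and here it is: the bond orders are of Wiberg's kind, in the IAO basis and the charges are IAO charges, at B3LYP-D3(BJ)/def2-SVP. I begin with the two atoms that carry the formal charges as drawn. Beside -0.82 e on C4 at the reactant end of the path stands -0.65 e on C4 at the transition state. Beside 0.75 e on S6 at the reactant end of the path stands 0.56 e on S6 at the transition state.

Next, the bonds. The three drawn changes stand at H7-C4 with a bond order of 0.32, H7-C7 with a bond order of 0.61 and C1-S6 with a bond order of 0.55. The bond order of C1-S6 at the transition state, 0.55, is smaller than that of H7-C7, 0.61. The other two ring bonds carry C7-C1 with a bond order of 1.17 at the transition state and C4-S6 with a bond order of 1.23.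

How far has each bond come? H7-C4 has made 31% of its change in bond order. H7-C7 has made 32% of its change in bond order. C1-S6 has made 30% of its change in bond order. The step has a synchronicity of 0.98 at the transition state. The three forming and breaking bonds have made 31% of their change in bond order on average at the transition state. The blind forecast that the transition state would be early holds: this is an early transition state.

One question remains: how high is the pass? I fix the convention and then take the energies in turn. Unless something else is named, an energy here is an enthalpy at ωB97M-V/def2-TZVP on geometries from B3LYP-D3(BJ)/def2-SVP in the gas phase, and a barrier is counted from the minimum at the reactant end of the path. The two ends of the path are separated by a reaction energy in enthalpy between the minima at the two ends of the path at ωB97M-V/def2-TZVP//B3LYP-D3(BJ)/def2-SVP in the gas phase that comes to -30.0 kcal/mol.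

Now the height itself, method by method. On the geometries optimised at B3LYP-D3(BJ)/def2-SVP, the saddle point's and those of the minima on both sides, the barrier in enthalpy above the minimum at the reactant end of the path in the gas phase comes to 4.0 kcal/mol at B3LYP-D3(BJ)/def2-SVP, 4.2 kcal/mol at B3LYP-D3(BJ)/6-31G(d), 7.5 kcal/mol at M06-2X/6-311+G(d,p), 10.5 kcal/mol at M06-2X/def2-TZVP and 11.2 kcal/mol at ωB97M-V/def2-TZVP. The blind forecast of 15.0 kcal/mol for the barrier in enthalpy above the minimum at the reactant end of the path at ωB97M-V/def2-TZVP//B3LYP-D3(BJ)/def2-SVP in the gas phase was 3.8 kcal/mol too high.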